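Look at what you have on the board: `N#Cc1cccc([N:4]=[N+:5]=[N-:3])c1.N#CC[CH:8]=[CH2:2]>>N#CC[C@@H:8]1[N:4](c2cccc(C#N)c2)[N:5]=[N:3][CH2:2]1`. What sits on the reacting atoms? N4 carries a benzene ring with a cyano group on it. N3 is the terminal nitrogen and carries no group, and N5 stands between N3 and N4. On the other molecule, C2 is the bare methylene end of the alkene, and C8 carries a methylene and then a cyano group. Partner A is `N#Cc1cccc([N:4]=[N+:5]=[N-:3])c1`, which bears N3, N4 and N5, and partner B is `[CH2:2]=[CH:8]CC#N`, which bears C2 and C8. The step drawn here, read from left to right, is a 1,3-dipolar cycloaddition of an azide to an alkene.

Which bonds have to change? Two bonds form, N4-C8 and N3-C2, and the product holds a ring of five atoms: C8, N4, N5, N3 and C2. N4-N5 drops to a single bond, and C8-C2 drops to a single bond. One convention before you go on: bond orders are Wiberg bond orders in the IAO basis and charges are IAO charges, at B3LYP-D3(BJ)/def2-SVP.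

What should these structures lead you to expect? The forecaster reasoned that the cyano group of partner B would give little activation, since a methylene separates it from the alkene. The forecaster reasoned that the cyano group on the ring of partner A would help a little. It guessed a barrier height from those two points. The forecaster expected N3-C2 to be shorter and further along at the transition state, since the terminal nitrogen forms it at the terminal carbon. N4-C8 should be longer, since it forms at the internal carbon and at the nitrogen that bears the ring. It guessed a length for each.

Now go to the transition state, where the reacting atoms form a ring of five. How long are the two forming bonds there? The optimised structure has 2.18 Å for N4-C8 and 2.07 Å for N3-C2 at the transition state. The forecast of 2.35 Å for N4-C8 came out 0.17 Å too long. The forecast of 2.15 Å for N3-C2 came out 0.08 Å too long, which counts as a hit. For comparison, the finished ring has N4-C8 at 1.46 Å at the product end of the path and N3-C2 at 1.48 Å.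

How far has each new bond come? N4-C8 stands at 32% of its change in bond order at the transition state, and N3-C2 stands at 41% of its change in bond order. The blind forecast that N3-C2 would be further along than N4-C8 at the transition state has the numbers leaning in its favour: they put N3-C2 ahead, though not by enough on every measure for a firm call. In the azide and the alkene, the old bonds show a bond order of 1.37 for N4-N5 at the transition state and a bond order of 1.53 for C8-C2. Where on the way from reactants to product does this structure stand? The saddle point is early, and along the path the bonds change in one stage.

Now you can turn to the energies. The setting, unless another is named: electronic energy, ωB97M-V/def2-TZVP//B3LYP-D3(BJ)/def2-SVP, the gas phase, with a barrier measured from the separated molecules. What does it cost to bend each partner into shape? The electronic distortion energy of partner A at B3LYP-D3(BJ)/def2-SVP in the gas phase, 23.1 kcal/mol, is larger than that of partner B, 8.4 kcal/mol. Against that cost stands an electronic interaction energy of -20.0 kcal/mol between the two distorted partners at the transition state at B3LYP-D3(BJ)/def2-SVP in the gas phase.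

So how high is the climb? The calculation gives an 18.0 kcal/mol barrier at ωB97M-V/def2-TZVP//B3LYP-D3(BJ)/def2-SVP in the gas phase, in electronic energy, above the separated molecules. The blind forecast of 20.0 kcal/mol for the barrier in electronic energy above the separated molecules at ωB97M-V/def2-TZVP//B3LYP-D3(BJ)/def2-SVP in the gas phase came out 2.0 kcal/mol too high, which counts as a hit. And where does the step end? At the close of the path stands a reaction energy of -30.7 kcal/mol at ωB97M-V/def2-TZVP//B3LYP-D3(BJ)/def2-SVP in the gas phase, in electronic energy, between the separate, relaxed molecules of the two sides.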